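Bonds to make and break in `CC[C:3](=O)[O:9]/[CH:2]=[N:5]/C1CCC1>>CC[C:3](=O)[N:5](C1CCC1)[CH:2]=[O:9]`: N5-C3 forms and O9-C3 breaks. Reading the drawing, C3 is the carbonyl carbon of the propanoyl group, and on the left it is joined to O9. O9 is joined to C2, and C2 carries a double bond to N5, which bears the cyclobutyl group. On the right the propanoyl group stands on N5, and C2 is a formyl carbon on that same nitrogen. So C2-O9 rises to a double bond and C2-N5 drops to a single bond. The ethyl end of the propanoyl group and the cyclobutyl group keep their bonds as drawn.

The step drawn here, read from left to right, is a Mumm rearrangement.

The saddle point and the minima on both sides come from an optimisation at B3LYP-D3(BJ)/def2-SVP, and every other level here is a single point on those structures. What does each other level do to the barrier of this one step? How high is the barrier at each level? And what is the reaction energy at each?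

Convention for these notes: unless the sentence names something else, read every energy as electronic energy at B3LYP-D3(BJ)/def2-SVP in the gas phase and every barrier as measured from the reactant at its lowest located minimum.

Shifts come into these notes ahead of the barriers themselves. Take the dispersion term on its own: at B3LYP-D3(BJ)/def2-SVP, in electronic energy, the D3(BJ) dispersion term lowers the barrier, counted from the reactant at its lowest located minimum, by 2.3 kcal/mol. The remaining level gets its own entry: going from B3LYP-D3(BJ)/def2-SVP to ωB97X-D/6-311+G(d,p)//B3LYP-D3(BJ)/def2-SVP, in electronic energy in the gas phase, moves the barrier, counted from the reactant at its lowest located minimum, by 1.0 kcal/mol: the two values count as about the same.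

Now the barriers themselves, level by level, in that same sequence: one set of structures, the saddle point and the minima on both sides as optimised at B3LYP-D3(BJ)/def2-SVP, gives a barrier in electronic energy above the reactant at its lowest located minimum in the gas phase of 23.2 kcal/mol at B3LYP-D3(BJ)/def2-SVP, 25.5 kcal/mol at B3LYP/def2-SVP and 24.2 kcal/mol at ωB97X-D/6-311+G(d,p).

Last entry, the two ends of the path. At the level of the geometry, the step as drawn carries a -15.5 kcal/mol reaction energy between the reactant and the product, each at its lowest located minimum, in electronic energy at B3LYP-D3(BJ)/def2-SVP in the gas phase. The next line in my notes is a -12.0 kcal/mol reaction energy between the reactant and the product, each at its lowest located minimum, in electronic energy at B3LYP/def2-SVP//B3LYP-D3(BJ)/def2-SVP in the gas phase. The final line is a -14.6 kcal/mol reaction energy between the reactant and the product, each at its lowest located minimum, in electronic energy at ωB97X-D/6-311+G(d,p)//B3LYP-D3(BJ)/def2-SVP in the gas phase.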